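`FC(F)(F)/[CH:5]=[CH:3]/[O:6][CH2:7][C:2]#[CH:8]>>FC(F)(F)[C@H:5]([CH:8]=[C:2]=[CH2:7])[CH:3]=[O:6]`

`c1ccc(O/[CH:5]=[CH:3]/[O:6][CH2:7][C:2]#[CH:8])cc1>>c1ccc(O[C@@H:5]([CH:8]=[C:2]=[CH2:7])[CH:3]=[O:6])cc1`

The two reactions shown share their class: either one, taken from left to right as drawn, is a propargyl Claisen-type [3,3]-sigmatropic rearrangement to an allene.

The single change between the two structures is the group on C5: the trifluoromethyl member carries a trifluoromethyl group there, and the phenoxy member carries a phenoxy group, bonded through its oxygen. On the left-hand side of each reaction stands an open-chain ether. O6 links C3 of the double bond C3-C5 to the methylene carbon C7, and C7 is bonded to C2 of the terminal alkyne C2-C8. On the right-hand side stands an aldehyde that also carries an allene: C3 and O6 form the aldehyde group, and C8, C2 and C7 form the allene, with C7 as its methylene end. In both members the right-hand side has a new bond, C5-C8, and O6-C7 is lost. C3-O6 rises to a double bond, C5-C3 drops to a single bond, and C7-C2 rises to a double bond. The triple bond C2-C8 becomes a double bond. The changed group sits directly on C5, an atom whose bonds change, on both sides of each reaction.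

The reaction energies compared come from the single level B3LYP-D3(BJ)/def2-SVP, for the gas phase; neither kind of energy has structures of its own: structures and harmonic frequencies are those of B3LYP-D3(BJ)/def2-SVP; one definition serves both members: right-hand side less left-hand side, taken between the reactant and the product, each at its lowest located minimum; lower means more negative or less positive, and a lower member is named only where the two differ by more than 1.0 kcal/mol; in the free energies the temperature is 298.15 K and each molecule is an ideal gas at 1 atm. The reaction energies in electronic energy are -20.8 kcal/mol (the trifluoromethyl member) and -25.3 kcal/mol (the phenoxy member): the phenoxy member is lower in reaction energy by 4.5 kcal/mol. For the reaction energy in free energy the calculation returns -22.1 kcal/mol for the trifluoromethyl member and -26.4 kcal/mol for the phenoxy member; the two differ by 4.3 kcal/mol, with the phenoxy member the lower. On paper, the phenoxy member's reaction forwards and the trifluoromethyl member's backwards add up to an exchange, whose energy is the phenoxy member's reaction energy less the trifluoromethyl member's. As the kind of energy changes, the trifluoromethyl member's reaction energy shifts by -1.3 kcal/mol, the phenoxy member's by -1.1 kcal/mol; the difference reads -4.5 kcal/mol in electronic energy and -4.3 kcal/mol in free energy and so changes by 0.2 kcal/mol. From 54 reactions of this class 79 pairs were formed and counted: signs aside, the median is 1.2 kcal/mol for a reaction energy's shift and 0.9 kcal/mol for a difference's change, and 1.5 kcal/mol bounds the change in eight pairs out of ten; for the 69 pairs that can be ranked in electronic energy, the ranking in free energy is the same in 67, reversed in none and too close to call in 2; that count includes this pair. If a further pair from the class is to be judged, the difference in electronic energy serves as the estimate in free energy, to within 1.5 kcal/mol eight times out of ten; in 67 of the 69 ranked pairs the lower member stays the same; single reaction energies are shifted more, but less than twice as much: 1.2 kcal/mol against 0.9 kcal/mol in the median; the 1.5 kcal/mol reflects how the differences scatter, not how accurate the harmonic treatment is. In this pair the difference changes by 0.2 kcal/mol, within the rule's 1.5 kcal/mol; the ranking is the same both times: the phenoxy member lies lower in electronic energy and in free energy.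

How often such an estimate holds was counted on some computed cases of the class; for further cases it may hold less often.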